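Every bond stays in place on both sides of this step, and the same drawing serves for start and end: `c1cc(c(C)cc1OCC[CH2:5][N:2]1[CH2:3][C@@H:7]([CH2:6][CH2:1][CH2:4]1)[NH2:8])-c1[nH]c2ccc(F)c(C)c2n1`. What happens here is a piperidine ring moving out of its chair. The ring runs through N2-C3, C3-C7, C7-C6, C6-C1, C1-C4 and C4-N2, and all of its atoms belong to the moving part. Behind both geometries and energies stands OrbMol v2, which is a neural network potential. The configuration at C7 stays fixed throughout, as does the connectivity at every ring atom.

The ring bears its groups at C7 and N2. C7 carries the amino group N8. N2 carries a propyl chain beginning at C5, which leads through an ether oxygen to a methylated benzene ring. That ring joins a benzimidazole bearing a methyl group and a fluorine. This aromatic end lies outside the moving part, while C3 stands between the ring nitrogen and the amine-bearing carbon, and C4, C1 and C6 form an unsubstituted methylene stretch.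

The drawing leaves several matters open. How do N8 and C5 stand on the ring at the start? N8 on C7 is equatorial and C5 on N2 is axial in the starting chair. A chair with an axial group need not be the lower of the ring's two chairs. Which shape does the ring reach at the end of the step? The ring sets out as a chair and ends as a twist-boat. Does the geometry at the ring nitrogen change along the path? The angle sum at N2 is about 340° in the chair, 336° at the transition state and about 340° in the twist-boat. How deep is the folding of the ring at each point? The ring's puckering amplitude moves from 0.55 Å through 0.56 Å at the transition state to 0.74 Å.

The potential stands in for ωB97M-V/def2-TZVPD. What does the passage from the chair to the twist-boat cost? Energies are gas-phase electronic energy, counted from the first minimum. The ring in the chair faces a climb of 10.5 kcal/mol to the saddle point. The path started from a single initial conformer. The step ends 6.6 kcal/mol above its start. The twist-boat, once reached, faces a barrier of 3.9 kcal/mol for the way back. The inverted chair lies beyond this step and was not calculated.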